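Two bonds have to break in `CC(C)(C)[C:9]1=[C:2](c2ncco2)[C:6](=[O:7])[C:8](=[O:4])[O:1]1>>CC(C)(C)[C:9]([C:2](c1ncco1)=[C:6]=[O:7])=[O:1].[C-:8]#[O+:4]`, O1-C8 and C8-C6, and the drawing marks none as newly formed. As drawn, from left to right, this step is a loss of carbon monoxide from a furan-2,3-dione to an alpha-oxoketene. The reactant `CC(C)(C)[C:9]1=[C:2](c2ncco2)[C:6](=[O:7])[C:8](=[O:4])[O:1]1` is a five-membered ring of O1, C8, C6, C2 and C9, with a double bond between C9 and C2. C8 and C6 are adjacent carbonyl carbons: C8 bears O4 and is bound to the ring oxygen O1, while C6 bears O7 and is bound to C2. C9 bears a tert-butyl group, and C2 bears an oxazole ring through that ring's carbon between nitrogen and oxygen. Breaking O1-C8 and C8-C6 releases C8 with O4 as `[C-:8]#[O+:4]`, where C8-O4, a double bond in the reactant, is drawn as a triple bond, with a formal negative charge on C8 and a formal positive charge on O4. The open-chain product is `CC(C)(C)[C:9](=[O:1])[C:2](=[C:6]=[O:7])c1ncco1`. In it, O1-C9 rises to a double bond, and C9 is a ketone carbon with O1 as its oxygen. C2-C9 drops to a single bond. C6-C2 rises to a double bond, and C6, bound to O7, is the central carbon of the ketene unit. The structures are the gas-phase ones throughout, and a solvent model is laid on them in single-point calculations; every barrier here is an electronic energy at B3LYP-D3(BJ)/def2-SVP; each barrier stands above the reactant at its lowest located minimum. For this step the calculation gives a barrier of 35.7 kcal/mol in a conductor-like polarizable continuum model of acetonitrile and of 36.9 kcal/mol in the SMD (solvation model based on density) continuum model of acetonitrile, and the shift is +1.2 kcal/mol. Across the 368 steps counted in this class, the shift of the barrier has +1.2 kcal/mol as its median and +0.9 kcal/mol to +1.5 kcal/mol as the span of eight in ten; this step is one of the counted; it lies within that span. For a further step that belongs to this class, its barrier in the conductor-like model of acetonitrile plus 1.2 kcal/mol stands for the one in the SMD model of acetonitrile; the margin that goes with the estimate is 0.3 kcal/mol, the farthest that the span runs from its median; the margin is as wide as the shift scatters in the class and says nothing of a model's accuracy. For the step at hand, 35.7 kcal/mol plus 1.2 kcal/mol gives 36.9 kcal/mol, the very value computed in the SMD model of acetonitrile, to the tenth; with nothing added the gap would be 1.2 kcal/mol.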